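What has to be made and what has to be broken in `CCO[C:1](=[CH2:8])[CH2:7][S@+:5](C)[CH2-:6]>>CCO[C:1]([CH2:8][CH2:6][S:5]C)=[CH2:7]`?

C8-C6 has to be made, and C7-S5 has to be broken. The step drawn here, read from left to right, is a [2,3]-sigmatropic rearrangement of an allylic sulfonium or ammonium ylide. On the left stands the ylide `[CH2:8]=[C:1]([CH2:7][S@@+:5]([CH2-:6])C)OCC`, a neutral molecule with two formal charges: S5 is positive and carries a methyl group, and C6, the methylene carbon bonded to it, is negative. The third partner of S5 is the methylene carbon C7, which is joined to C1. C1 bears an ethoxy group and is double-bonded to the terminal methylene carbon C8. On the right stands `[CH2:7]=[C:1]([CH2:8][CH2:6][S:5]C)OCC`, an enol ether with no formal charges. Its new bond C8-C6 places a chain of two methylene carbons between C1 and S5, and S5 is now a neutral sulfide sulfur bearing C6 and the methyl group. With C7-S5 gone, C7 is the terminal methylene carbon: C1-C7 rises to a double bond, and C8-C1 drops to a single bond.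

The comparison is of electronic energies in the gas phase; a reaction energy is the difference between the reactant and the product, each at its lowest located minimum; both levels are run on one set of geometries, from B3LYP-D3(BJ)/def2-SVP. For this step the calculation gives a reaction energy of -58.0 kcal/mol at B3LYP-D3(BJ)/def2-SVP and of -51.6 kcal/mol at B3LYP-D3(BJ)/def2-TZVP: the reaction energy shifts by +6.4 kcal/mol. In this class, with 67 steps counted, the same change of level shifts the reaction energy by +5.5 kcal/mol in the median, by +1.5 kcal/mol to +6.6 kcal/mol in eight of ten; this step is among those counted and lies inside that span. For a further step of this class, add 5.5 kcal/mol to the value at B3LYP-D3(BJ)/def2-SVP, and the result estimates that step's reaction energy at B3LYP-D3(BJ)/def2-TZVP, allowing 4.0 kcal/mol, as far as that span reaches from the median; it is the shift's spread that the margin measures: how near either level comes to the true value is another matter; the margin, 4.0 kcal/mol, is more than half of the median's 5.5 kcal/mol: the rule tells which way the reaction energy shifts rather than by how much. This step by the rule: -58.0 kcal/mol plus 5.5 kcal/mol comes to -52.5 kcal/mol; the calculation at B3LYP-D3(BJ)/def2-TZVP has -51.6 kcal/mol, 0.9 kcal/mol away, inside the margin; without the median shift the two values lie 6.4 kcal/mol apart.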